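`C[Si](C)(C)C[N+:5](=[CH2:1])[CH-:4]/[CH:3]=[CH:6]/C>>C[Si](C)(C)C[N:5]1[CH2:1][C@@H:6](C)[CH:3]=[CH:4]1`

`C/[CH:6]=[CH:3]/[CH-:4][N+:5](c1ccc(C#N)cc1)=[CH2:1]>>C[C@H:6]1[CH2:1][N:5](c2ccc(C#N)cc2)[CH:4]=[CH:3]1`

The two reactions drawn here belong to one class: read from left to right, each is a 1,5-electrocyclisation of a C-vinyl azomethine ylide.

Both reactions use the same five reacting atoms, numbered the same way. In each starting molecule, N5 carries a formal plus charge and a double bond to the methylene carbon C1. N5 is also joined to C4, which carries the formal minus charge. C4 is joined to C3, C3 is double-bonded to C6, and C6 bears a methyl group. That makes an open chain of C1, N5, C4, C3 and C6, and the ring closes when its two ends meet. The one new bond is C1-C6, which forms in both reactions. In the same step, N5-C1 drops to a single bond, C3-C6 drops to a single bond, and C4-C3 rises to a double bond.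

The one change between the two reactions is the group on N5. In the (trimethylsilyl)methyl member, it is a methylene carrying a trimethylsilyl group. In the 4-cyanophenyl member, it is a benzene ring with a cyano group para to N5. Either way, the group sits directly on N5, which stands next to C1, one end of the new bond.

The products are neutral, and each has a five-membered ring of one nitrogen and four carbons. In each product the ring nitrogen keeps its group and C6 keeps its methyl group.

For either member a barrier is the height above the reactant at its lowest located minimum; all barriers here are electronic energies in the gas phase; one set of geometries, from B3LYP-D3(BJ)/def2-SVP, serves both levels; at 1.0 kcal/mol or less a gap counts as too close to call.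

The (trimethylsilyl)methyl member's barrier stands at 12.1 kcal/mol and the 4-cyanophenyl member's at 8.4 kcal/mol at B3LYP-D3(BJ)/def2-SVP, a gap of 3.7 kcal/mol with the 4-cyanophenyl member as the lower.

At B3LYP-D3(BJ)/def2-TZVP the calculation gives 12.8 kcal/mol for the (trimethylsilyl)methyl member and 8.9 kcal/mol for the 4-cyanophenyl member; the gap is 3.9 kcal/mol, and the lower barrier is the 4-cyanophenyl member's.

Going from B3LYP-D3(BJ)/def2-SVP to B3LYP-D3(BJ)/def2-TZVP, the barrier of the (trimethylsilyl)methyl member moves by +0.7 kcal/mol, that of the 4-cyanophenyl member by +0.5 kcal/mol; the 4-cyanophenyl member's barrier less the (trimethylsilyl)methyl member's makes a gap of -3.7 kcal/mol before the change and of -3.9 kcal/mol after, a move of 0.2 kcal/mol.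

Over 141 counted pairs, made of 99 reactions of this class, 0.7 kcal/mol is the median size of a barrier's move and 0.2 kcal/mol that of a gap's; eight of ten gaps move by 0.4 kcal/mol or less; among the 72 pairs with a called gap at B3LYP-D3(BJ)/def2-SVP the order is the same at B3LYP-D3(BJ)/def2-TZVP for 64, the other way round for none and too close to call for 8; this pair is one of those counted.

If a further pair of this class is in question, what the gap is at B3LYP-D3(BJ)/def2-SVP serves as the estimate at B3LYP-D3(BJ)/def2-TZVP, and eight of ten stay within 0.4 kcal/mol of that; against a gap's 0.2 kcal/mol, a barrier's own median move is 0.7 kcal/mol: twice as much or more; none of these numbers says how accurate either level is.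

This pair's gap moves by 0.2 kcal/mol, within the allowance of 0.4 kcal/mol; the order of the two holds, with the 4-cyanophenyl member the lower at B3LYP-D3(BJ)/def2-SVP as at B3LYP-D3(BJ)/def2-TZVP.

How often such an estimate holds was counted on some computed cases of the class; for further cases it may hold less often.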